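`O=[S@:2]1[CH2:5][CH:1]=[CH:9][C@@H:7](c2ccccc2F)[O:3]1>>O=[S:2]=[O:3].Fc1ccccc1/[CH:7]=[CH:9]/[CH:1]=[CH2:5]`

`O=[N+]([O-])c1cccc([C@H:7]2[CH:9]=[CH:1][CH2:5][S@@:2](=O)[O:3]2)c1>>O=[N+]([O-])c1cccc(/[CH:7]=[CH:9]/[CH:1]=[CH2:5])c1.O=[S:2]=[O:3]`

Each of the two reactions drawn here, read from left to right, is a retro-hetero-Diels-Alder loss of sulfur dioxide from a sultine to a diene.

Same in the 2-fluorophenyl member and the 3-nitrophenyl member: a six-membered sultine ring, running S2, C5, C1, C9, C7, O3 and back to S2. S2 is bonded to C5 and O3 and also carries an unlabelled oxygen outside the ring. C5 is a methylene, C1 and C9 share the ring's carbon-carbon double bond, and C7 bears O3, one hydrogen and an aryl ring. Two bonds break: C5-S2 and C7-O3. No bond forms between atoms that start apart. Within the carbon chain, C1-C9 drops to a single bond, while C5-C1 and C9-C7 each rise to a double bond. O3-S2 gains double-bond character.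

The one change is in the aryl ring on C7, an atom that loses its bond to O3. The 2-fluorophenyl member has fluorine on the ring carbon next to the one attached to C7. The 3-nitrophenyl member has its nitro group two ring bonds from that attachment point. Neither of these two groups is on a reacting atom.

The products are sulfur dioxide, holding S2, O3 and the unlabelled oxygen, and an open diene with the chain C5, C1, C9, C7. That chain ends in a methylene at C5 and the aryl ring at C7, drawn trans across C9-C7.

Every barrier below is an electronic energy at B3LYP-D3(BJ)/def2-SVP; the two barriers have the same kind of zero: the reactant at its lowest located minimum; the energies in both media rest on the geometries optimised in the gas phase; which barrier is the lower is said only for gaps over 1.0 kcal/mol.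

In the gas phase, the 2-fluorophenyl member has a barrier of 16.3 kcal/mol and the 3-nitrophenyl member one of 17.2 kcal/mol, a gap of 0.9 kcal/mol: too close to call.

In a conductor-like polarizable continuum model of acetonitrile one finds a barrier of 15.3 kcal/mol for the 2-fluorophenyl member and of 16.5 kcal/mol for the 3-nitrophenyl member; the 2-fluorophenyl member's is the lower by 1.2 kcal/mol.

The 2-fluorophenyl member's barrier moves by -1.0 kcal/mol from the gas phase to the conductor-like model of acetonitrile, the 3-nitrophenyl member's by -0.7 kcal/mol; the gap, the 3-nitrophenyl member's barrier less the 2-fluorophenyl member's, goes from +0.9 kcal/mol to +1.2 kcal/mol: a move of 0.3 kcal/mol.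

With 240 pairs of 221 reactions of this class counted, 0.5 kcal/mol is the median size of a barrier's move and 0.3 kcal/mol that of a gap's; eight of ten gaps move by 0.7 kcal/mol or less; the order that is called in the gas phase, in 117 pairs, stands in the conductor-like model of acetonitrile in 109, is turned round in none and is too close to call in 8; this pair is among those counted.

For a further pair of this class, the gap in the gas phase stands for the gap in the conductor-like model of acetonitrile, give or take 0.7 kcal/mol in eight cases of ten; a barrier by itself moves by 0.5 kcal/mol in the median, more than a gap (0.3 kcal/mol) but less than twice as far; how true the continuum model is lies outside these numbers.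

Here the gap moves by 0.3 kcal/mol, which is within the allowance of 0.7 kcal/mol; in the gas phase the two are too close to call; in the conductor-like model of acetonitrile the 2-fluorophenyl member has the lower barrier.

How often such an estimate holds was counted on some computed cases of the class; for further cases it may hold less often.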